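What happens, bond by bond, when nitrous oxide meets this alkyne?

Begin at the reacting atoms, as drawn in `[N-:2]=[N+:5]=[O:9].COCC[C:3]#[CH:7]>>COCC[c:3]1[n:2][n:5][o:9][cH:7]1`. On the alkyne, C3 carries a two-carbon chain that ends in a methoxy group, C7 carries one hydrogen, and the two carbons share the triple bond. In nitrous oxide, N5 stands between N2 and O9; N2 bears the negative formal charge and N5 the positive one. The step drawn here, read from left to right, is a 1,3-dipolar cycloaddition of nitrous oxide to an alkyne. Two bonds form. N2-C3 forms at the carbon with the chain, and O9-C7 forms at the carbon with the hydrogen. The ring of the product holds C3, N2, N5, O9 and C7. C7-C3, triple in the alkyne, and N5-N2 and O9-N5, double in nitrous oxide, are drawn as ring bonds there, and the product carries no formal charges. The barriers told here are electronic energies, all at B3LYP-D3(BJ)/def2-SVP; the zero of every barrier is the separated molecules; a solvent model enters by single points alone, on the geometries optimised in the gas phase. The barrier of this step is 24.4 kcal/mol in the gas phase, 25.8 kcal/mol in a conductor-like polarizable continuum model of acetonitrile; the shift with the change of medium is +1.4 kcal/mol. Looking at all 99 counted steps of this class, the median shift of the barrier is +1.7 kcal/mol; eight of ten lie between +1.3 kcal/mol and +2.3 kcal/mol; this step is one of the counted; it lies within that span. Where a further step of this class comes in, add 1.7 kcal/mol to its barrier in the gas phase to estimate the one in the conductor-like model of acetonitrile; the margin on that is 0.6 kcal/mol, the span's greatest distance from the median; no error of a continuum model is in that margin, only the spread of the shift. For the step at hand, 24.4 kcal/mol plus 1.7 kcal/mol gives 26.1 kcal/mol; the calculation in the conductor-like model of acetonitrile gives 25.8 kcal/mol, so that 0.3 kcal/mol lies between the two, inside the margin; the barrier in the gas phase, left as it is, lies 1.4 kcal/mol from the value computed in the conductor-like model of acetonitrile.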